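`C/[C:6]([C:8](=O)[N:5](C)C)=[CH:9]/O`

Notes to self on the amide-to-ketene shift. The ring in which the bonds change has four atoms at the saddle point: N5, C8, C6 and C9. The starting material is `C/[C:6]([C:8](=O)[N:5](C)C)=[CH:9]/O`. Here N5 carries two methyl groups and is bonded to the carbonyl carbon C8, C8 is bonded to C6, and C6 is doubly bonded to C9, which bears the hydroxyl group. The product is `C[C:6](=[C:8]=O)[C@H:9](O)[N:5](C)C`. Reading one structure against the other: N5-C8 breaks and N5-C9 forms, so the dimethylamino group moves from the carbonyl carbon to the carbon with the hydroxyl group. C6-C9 drops to a single bond. C8-C6 rises to a double bond, which leaves C8 doubly bonded on both sides, to C6 and to its oxygen. C9 ends up with four different neighbours and is a stereocentre in the product.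

The saddle point and the minima on both sides were optimised at B3LYP-D3(BJ)/def2-SVP, and the other levels are single points on those geometries. Convention for these notes: unless something else is named, an energy here is an electronic energy at B3LYP-D3(BJ)/def2-SVP in the gas phase, and a barrier is counted from the minimum at the reactant end of the path.

How high is the climb through this ring, and where does the product end lie? At the geometry's own level the path has a barrier in electronic energy above the minimum at the reactant end of the path at B3LYP-D3(BJ)/def2-SVP in the gas phase that comes to 50.7 kcal/mol. The product end of the same path shows a reaction energy in electronic energy between the minima at the two ends of the path at B3LYP-D3(BJ)/def2-SVP in the gas phase that comes to 26.4 kcal/mol.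

What does the next level give for the same step? There the step has a barrier in electronic energy above the minimum at the reactant end of the path at M06-2X/def2-TZVP//B3LYP-D3(BJ)/def2-SVP in the gas phase that comes to 52.9 kcal/mol. As for the shift, going from B3LYP-D3(BJ)/def2-SVP to M06-2X/def2-TZVP//B3LYP-D3(BJ)/def2-SVP, in electronic energy in the gas phase, raises the barrier, counted from the minimum at the reactant end of the path, by 2.1 kcal/mol. For the two ends of the path I note a reaction energy in electronic energy between the minima at the two ends of the path at M06-2X/def2-TZVP//B3LYP-D3(BJ)/def2-SVP in the gas phase that comes to 22.3 kcal/mol.

And the third level? The single points yield a barrier in electronic energy above the minimum at the reactant end of the path at ωB97M-V/def2-TZVP//B3LYP-D3(BJ)/def2-SVP in the gas phase that comes to 51.0 kcal/mol. The ends of the path come with a reaction energy in electronic energy between the minima at the two ends of the path at ωB97M-V/def2-TZVP//B3LYP-D3(BJ)/def2-SVP in the gas phase that comes to 22.4 kcal/mol. Against the geometry's own level, going from B3LYP-D3(BJ)/def2-SVP to ωB97M-V/def2-TZVP//B3LYP-D3(BJ)/def2-SVP, in electronic energy in the gas phase, moves the barrier, counted from the minimum at the reactant end of the path, by 0.3 kcal/mol, which counts as about the same.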